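The step is drawn as `C[C:1]1=[CH:10][CH2:9][C:7](c2cccc(F)c2)=[CH:4][CH2:11]1>>C[c:1]1[cH:10][cH:9][c:7](-c2cccc(F)c2)[cH:4][cH:11]1.[H][H]`. The step drawn here, read from left to right, is a loss of dihydrogen from a cyclohexa-1,4-diene to an arene. C9 and C11 are the two ring methylene carbons of the diene `C[C:1]1=[CH:10][CH2:9][C:7](c2cccc(F)c2)=[CH:4][CH2:11]1`, and each carries a hydrogen that leaves: H9 on C9 and H11 on C11. C9 stands between C10, which bears one hydrogen, and C7, which bears the fluorophenyl group, its fluorine meta to the bond between the two rings. C11 stands between C4, which bears one hydrogen, and C1, which bears the methyl group. The diene ring is six-membered, and two carbons separate C9 from C11 along either side of it. The C9-H9 and C11-H11 bonds break, and the new H9-H11 bond forms in dihydrogen, `[H][H]`. The ring of the biaryl `C[c:1]1[cH:10][cH:9][c:7](-c2cccc(F)c2)[cH:4][cH:11]1` is an arene ring: C9-C10, C9-C7, C1-C11 and C11-C4, drawn single in the diene, gain double-bond character, and C10-C1 and C4-C7, drawn double in the diene, become bonds of that arene ring. Barriers are heights above the reactant at its lowest located minimum; barriers are told in electronic energy, at B3LYP-D3(BJ)/def2-SVP; the geometries are those optimised in the gas phase, and a solvent model enters by single-point energies on them. For this step the calculation gives a barrier of 46.2 kcal/mol in a conductor-like polarizable continuum model of acetonitrile and of 46.4 kcal/mol in the SMD (solvation model based on density) continuum model of acetonitrile; the shift with the change of model is +0.2 kcal/mol. In the class as counted, 117 steps, the barrier shifts by a median of +0.3 kcal/mol, in eight of ten steps by +0.2 kcal/mol to +0.3 kcal/mol; this step belongs to those counted and lies at the lower edge of that span. For a further step that belongs to this class, the estimate of the barrier in the SMD model of acetonitrile is the value in the conductor-like model of acetonitrile plus 0.3 kcal/mol; that estimate has a margin of 0.1 kcal/mol, the farthest that the span runs from its median; the margin speaks of the shift alone and leaves open whether either model is right. With this step's own numbers the rule reads 46.2 kcal/mol plus 0.3 kcal/mol, or 46.5 kcal/mol; the barrier computed in the SMD model of acetonitrile is 46.4 kcal/mol; the gap, 0.1 kcal/mol, lies inside the margin; with nothing added the gap would be 0.2 kcal/mol.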